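In `[H]/N=C1\C[N:9]=[CH:5]N1>>[H]/N=C1\C[NH+:9]=[C-:5]N1`, the bond to be made is N9-H5 and the bond to be broken is C5-H5. The class of this step gathers steps that start from one molecule, drawn from two public data sets and recomputed alike, in each of which, as here, a hydrogen-nitrogen bond forms and a carbon-hydrogen bond breaks. The class takes in which changing bonds share an atom and leaves out all else in a structure; in size the members go up to 9 non-hydrogen atoms. The reactant is a five-membered ring of three carbon atoms and two nitrogen atoms. N9 carries no hydrogen; it is bound by a single bond to the ring methylene carbon and by a double bond to C5. C5 bears H5 as its one hydrogen and has, as its third neighbour, the ring nitrogen that carries a hydrogen of its own. That nitrogen is bound to the remaining ring carbon, which stands between it and the methylene carbon and carries an exocyclic imine group with a hydrogen on its nitrogen. N9 and C5 are direct ring neighbours, so H5 passes between two bonded atoms, and no second molecule takes part. At the saddle point N9, C5 and H5 form a ring of three atoms. In the product N9 bears the former H5 and a formal positive charge, while C5 has given up H5 and bears a formal negative charge. Gas phase, electronic energies, barriers from the minimum at the reactant end of the path; the geometries come from B3LYP-D3(BJ)/def2-SVP. Between B3LYP-D3(BJ)/def2-SVP and ωB97M-V/def2-TZVP this step's barrier moves by -1.6 kcal/mol: from 70.1 kcal/mol to 68.5 kcal/mol. The class's own record, 223 steps computed alike: a median move of -0.8 kcal/mol, eight of ten from -2.2 kcal/mol to +1.9 kcal/mol: this step lies inside that span. The class's median move, -0.8 kcal/mol, is smaller than the allowance, so it is the allowance that counts; the barrier at ωB97M-V/def2-TZVP of a next step computed alike is estimated by its barrier at B3LYP-D3(BJ)/def2-SVP with the class's median added, give or take 2.7 kcal/mol: of the steps counted, eight of ten or more bear that out. If nothing is added, this step's barrier at B3LYP-D3(BJ)/def2-SVP is 1.6 kcal/mol off the one at ωB97M-V/def2-TZVP; with the median added the sum reads 69.3 kcal/mol and misses by 0.8 kcal/mol: within the allowance. This step is itself among the 223 steps counted.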